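Two structures, nothing else: `C[Si](C)(C)O/[C:9]([CH:7]=[CH2:3])=[CH:11]/[CH:1]=[CH:2]\[CH3:5]>>C[Si](C)(C)O[C:9](=[CH:7]/[CH3:3])/[CH:11]=[CH:1]\[CH:2]=[CH2:5]`.

The forecaster's first thought: a hydrogen would travel the length of a conjugated chain. I read that chain off the drawing, atom by atom. C3 is a methylene end, double-bonded to C7. C7 is joined to C9. C9 bears the trimethylsilyloxy group and is double-bonded to C11. C11 is joined to C1, and C1 is double-bonded to C2. C2 carries C5, a methyl end that holds H5. That gives seven carbons and three double bonds in one line.

Now I look across the arrow. On the right, the former H5 sits on C3, and C5 is the methylene end. The H5-C5 bond breaks and the H5-C3 bond forms. C5-C2, C1-C11 and C9-C7 each rise to a double bond. C2-C1, C11-C9 and C7-C3 each drop to a single bond. That is the whole bookkeeping, and I commit to it.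

As drawn, from left to right, this step is a [1,7]-sigmatropic hydrogen shift.

What would the saddle point look like from the drawing alone? The forecaster reasoned that reactant and product were nearly the same molecule written twice. It concluded that the step should be close to thermoneutral. The forecaster judged C3 and C5 to be end carbons of similar character. With two such ends, the transition state should be central. H5 would then stand roughly midway between the two carbons. Each bond to H5 would be stretched past a normal carbon-hydrogen bond, and the two stretches should be close to equal.

What height would the barrier have? The forecaster thought the chain would have to coil before the hydrogen could reach across. It reasoned that the coiling would cost energy. The forecaster assumed the lowest minimum to be the uncoiled form, so the barrier should include that cost. It guessed a figure for the barrier from that.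

Now the calculation, and I take the hydrogen's two bonds one at a time. The bond that breaks starts from H5-C5 measuring 1.11 Å at the reactant end of the path. At the saddle point I find H5-C5 measuring 1.38 Å at the transition state. The forecast of 1.45 Å for H5-C5 was 0.07 Å too long, which counts as a hit.

The bond that forms comes next, with H5-C3 measuring 1.36 Å. The forecast of 1.46 Å for H5-C3 was 0.10 Å too long, which counts as a hit. Set side by side, H5-C3 at the transition state, 1.36 Å, and H5-C5, 1.38 Å, are about the same. At the other end of the reaction coordinate the optimised structure has H5-C3 measuring 1.11 Å at the product end of the path.

Lengths alone do not give me the electrons, so I move to bond orders and charges. Here charges are IAO charges and bond orders are Wiberg bond orders in the IAO basis, at B3LYP-D3(BJ)/def2-SVP. The two bonds to the hydrogen carry a bond order of 0.46 for H5-C3 at the transition state and a bond order of 0.45 for H5-C5.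

I walk down the chain next. The new double bonds show a bond order of 1.37 for C5-C2, a bond order of 1.43 for C1-C11 and a bond order of 1.39 for C9-C7. The old double bonds show a bond order of 1.44 for C2-C1, a bond order of 1.35 for C11-C9 and a bond order of 1.37 for C7-C3.

Then the atoms, each one at both points. The travelling atom starts with a charge of 0.14 e on H5 at the reactant end of the path and then carries a charge of 0.15 e on H5 at the transition state. The carbon it leaves starts with a charge of -0.38 e on C5 at the reactant end of the path and then carries a charge of -0.32 e on C5 at the transition state. The carbon it reaches starts with a charge of -0.28 e on C3 at the reactant end of the path and then carries a charge of -0.33 e on C3 at the transition state.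

How far has the step come at the saddle point? H5-C3 has made 49% of its change in bond order. H5-C5 has made 52% of its change in bond order. The two forming and breaking bonds have made 51% of their change in bond order on average, with a synchronicity of 0.97 at the transition state. The blind forecast that the transition state would be central holds: this is a central transition state. H5-C5 and H5-C3 are about equally far along at the transition state. The path has a single stage.

That leaves the energy, and I fix the terms before I touch it. Unless something else is named, an energy here is an electronic energy at ωB97M-V/def2-TZVP on geometries from B3LYP-D3(BJ)/def2-SVP in the gas phase, and a barrier is counted from the reactant at its lowest located minimum. For the overall step I find a reaction energy in electronic energy between the separate, relaxed molecules of the two sides at ωB97M-V/def2-TZVP//B3LYP-D3(BJ)/def2-SVP in the gas phase that comes to 1.7 kcal/mol. The saddle point stands at a barrier of 30.8 kcal/mol in electronic energy above the reactant at its lowest located minimum at ωB97M-V/def2-TZVP//B3LYP-D3(BJ)/def2-SVP in the gas phase. The blind forecast of 25.0 kcal/mol for the barrier in electronic energy above the reactant at its lowest located minimum at ωB97M-V/def2-TZVP//B3LYP-D3(BJ)/def2-SVP in the gas phase was 5.8 kcal/mol too low.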